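In `CCC(=O)C[c:9]1[n:8][n:5][n:7](C)[n:4]1>>CCC(=O)C[C:9]#[N+:4][N-:7]C.[N:8]#[N:5]`, the bonds C9-N8 and N7-N5 have to break and no pair of atoms gains a new link: what does this step amount to, and how far apart do its two sides lie?

The step drawn here, read from left to right, is a loss of dinitrogen from a 2-substituted tetrazole to a nitrile imine.

Let us read both sides slowly. On the left stands one molecule, `CCC(=O)C[c:9]1[n:8][n:5][n:7](C)[n:4]1`. Its five-membered ring runs from C9 through N8, N5, N7 and N4 and back to C9, which makes one carbon atom and four nitrogen atoms. C9-N8 breaks, and the ring opens at its carbon atom. N7-N5 breaks as well, and this cut releases the pair N8 and N5 from the ring. On the right stand two molecules. One of them is `[N:8]#[N:5]`, dinitrogen, built from N8 and N5, and N5-N8 is drawn there as a triple bond. The other is the open chain `CCC(=O)C[C:9]#[N+:4][N-:7]C`, in which C9, N4 and N7 stand in a row. C9-N4 is drawn as a triple bond on this side. Both of these pairs are already bonded in the ring. The ring as drawn carries no formal charges, whereas the open chain has a positive charge on N4 and a negative charge on N7. At C9 sits a methylene group that links it to a ketone carbonyl, and the carbonyl carbon also bears an ethyl group. N7 bears a methyl group.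

The two reaction energies told here are taken between the separate, relaxed molecules of the two sides, as the product side's energy less the reactant side's; the class is one in which one molecule becomes two; the level is B3LYP-D3(BJ)/def2-SVP in the gas phase, for geometries and harmonic frequencies too. This step's reaction energy: 27.8 kcal/mol in electronic energy, 22.5 kcal/mol with zero-point energy; the correction is -5.3 kcal/mol. The correction is a change in zero-point energy, the energy that every vibration keeps even at absolute zero: one molecule ends as two, so some vibrations have turned into free motion, and the product side holds less zero-point energy. Whatever the class, over 8,144 computed steps in which one molecule becomes two, the largest with 24 non-hydrogen atoms, the median of the corrections is -3.8 kcal/mol and four in five fall between -5.0 kcal/mol and -2.4 kcal/mol; without a class to go by, the estimate is the electronic reaction energy less 3.8 kcal/mol, give or take 1.4 kcal/mol. Narrowed to this class (274 counted steps) the median correction is -5.2 kcal/mol and four in five fall between -5.4 kcal/mol and -4.8 kcal/mol; the step told here stands inside that range. The class's rule gives a further step's reaction energy with zero-point energy as its electronic reaction energy less 5.2 kcal/mol, give or take 0.4 kcal/mol, as far as that range reaches from the median; such a margin covers the correction alone and says nothing of how accurate either reaction energy is. On this step, by the count of molecules alone, 27.8 kcal/mol less 3.8 kcal/mol gives 24.0 kcal/mol, 1.5 kcal/mol from the computed 22.5 kcal/mol: outside the count's margin of 1.4 kcal/mol. By the class's median, 27.8 kcal/mol less 5.2 kcal/mol, the estimate for this step is 22.6 kcal/mol: a gap of 0.1 kcal/mol to the computed 22.5 kcal/mol, inside the class's margin of 0.4 kcal/mol; the nearer estimate is the class's.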